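What happens in this step, how high is its barrier, and what margin do I keep on a further step like it?

Let us start patiently from the reaction as drawn: `N[C:3]1=[C:6](O)[C:7](=[O:8])[CH2:9]O1>>N[C:3]1([C:6](O)=[C:7]=[O:8])O[CH2:9]1`. A carbon-carbon bond forms, a carbon-carbon bond breaks, a carbon-carbon single bond becomes a double bond and a carbon-carbon double bond becomes a single bond: this step and the other members of its class, steps that start from one molecule, taken from two public data sets and computed anew, share this pattern of bonds. The sorting looks at the changing bonds and at which of them share an atom, at nothing beyond in the molecule; the members hold up to 10 non-hydrogen atoms.

Now look at what sits on the reacting atoms. The reactant is a five-membered ring made of C3, C6, C7, C9 and the ring oxygen. C3 carries an amino group, is joined to the ring oxygen and holds the double bond to C6. C6 carries a hydroxyl group. C7 is a ketone carbon with O8 as its carbonyl oxygen, and it stands between C6 and C9. C9 is a methylene carbon, bonded on its other side to the ring oxygen.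

Next come the bonds that change. C9-C7 breaks and C9-C3 forms. C6-C7 rises to a double bond, and C3-C6 drops to a single bond. At the saddle point, four of the five labelled atoms form a ring, and the other labelled atom lies outside it.

The product has a new three-membered ring, an epoxide made of C3, C9 and the ring oxygen. C3 now bears the amino group and C6 as well; C6 bears the hydroxyl group, and C6, C7 and O8 make up a ketene unit.

In this class one molecule passes through the saddle point; level, geometries and harmonic frequencies: B3LYP-D3(BJ)/def2-SVP; an ideal gas, 298.15 K, 1 atm; barriers count from the minimum at the reactant end of the path. To the electronic barrier are added the changes in zero-point energy and thermal enthalpy and the entropy term, which is minus the temperature times the change in entropy. This step's barrier: 79.4 kcal/mol in electronic energy, 76.0 kcal/mol in free energy; the correction is -3.4 kcal/mol. Taken alone the entropy term amounts to -0.8 kcal/mol; with one molecule, translation is kept and rotation nearly so, and what changes is vibration. Over 812 counted steps of the class: a median correction of -2.1 kcal/mol, -3.8 kcal/mol to -0.1 kcal/mol for four in five; this step's correction lies inside that range. With only the electronic barrier of a further step in hand: take off 2.1 kcal/mol, keep 2.0 kcal/mol as margin; at least four of five counted steps lay inside. Tried on this step: 79.4 kcal/mol with 2.1 kcal/mol taken off comes to 77.3 kcal/mol; the calculation gives 76.0 kcal/mol: 1.3 kcal/mol off, inside the margin.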